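`[H]/N=[C:1]1/[CH2:7][CH:9]1[CH:6]=C`

Take the reactant as drawn, and start with what sits on each ring atom. You have a three-membered ring of C1, C7 and C9. C1 carries the nitrogen through an exocyclic double bond, and that nitrogen bears one hydrogen. C7 is a bare methylene. C9 carries one hydrogen and the vinyl group, attached through C6. Here is the reaction: `[H]/N=[C:1]1/[CH2:7][CH:9]1[CH:6]=C>>C=[CH:6][C:1](=N)[CH:9]=[CH2:7]`.

What has to happen? Compare the two sides and you can read it off. The new bond C1-C6 forms, C1-C7 breaks and C9-C6 breaks. C9-C7 rises to a double bond. On the right the ring is gone, and C1 sits between two vinyl groups and keeps its imine nitrogen.

What would you predict from the drawing alone? The forecaster judged that opening the small ring would release a great deal of energy, and it concluded that the transition state should sit early. It reasoned that stretching C1-C7 would be the cheapest motion. Only with the ring substantially opened should C6 be able to swing over toward C1. The forecaster expected C1-C7 to change earlier than C1-C6. It pictured two stages along the path, ring opening and then vinyl migration. Breaking a carbon-carbon bond and moving a vinyl group should cost energy, and the imine conjugation should lower that cost somewhat.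

So let us walk the path. Energies are given in electronic energy at B3LYP-D3(BJ)/def2-SVP in the gas phase, unless something else is named, and a barrier is counted from the minimum at the reactant end of the path. Charges are IAO charges and bond orders are Wiberg bond orders in the IAO basis.

Keep your eye on C1-C6, C1-C7 and C9-C6 from here on: at 2% of the stretch of the path in which the bonds change the electronic energy at B3LYP-D3(BJ)/def2-SVP in the gas phase is 24.4 kcal/mol above the minimum at the reactant end of the path, with C1-C6 at 2.04 Å (bond order 0.10), C1-C7 at 1.46 Å (0.98), C9-C6 at 1.52 Å (0.98).

Where does the transition state lie? The transition state lies at 44% of the stretch of the path in which the bonds change.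

How high is it? The climb to it comes out as a barrier of 88.5 kcal/mol in electronic energy above the minimum at the reactant end of the path at ωB97M-V/def2-TZVP//B3LYP-D3(BJ)/def2-SVP in the gas phase. The second figure for the same climb is a barrier of 86.6 kcal/mol in electronic energy above the minimum at the reactant end of the path at B3LYP-D3(BJ)/def2-SVP in the gas phase. The blind forecast of 38.0 kcal/mol for the barrier in electronic energy above the minimum at the reactant end of the path at B3LYP-D3(BJ)/def2-SVP in the gas phase lies 48.6 kcal/mol under the calculated value.

And how far have the bonds come at that saddle point? The blind forecast that the transition state would be early does not hold: judged by how far the bond changes have come at the transition state, 52% on average (under 40% early, over 60% late), the transition state is central; the per cent of the stretch says where it lies on the way, which is another measure. Now compare each bond with C1-C7 there. At the transition state, C1-C7 is less advanced than C1-C6, and at the transition state, C1-C7 is less advanced than C9-C6.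

Do the bonds change together or one after the other? The blind forecast that C1-C7 would change before C1-C6 along the path does not hold: along the path C1-C6 changes before C1-C7. C1-C6 reaches half of its change at 33% of the stretch of the path in which the bonds change, and C1-C7 reaches half of its change at 64% of that stretch. Along the path C1-C7 lags behind C9-C6.

Turn now to the shape of the path as a whole: the blind forecast that the path would run in two stages does not hold: the path runs in one stage.

Now return to C1-C7 and C9-C6: at 98% of the stretch of the path in which the bonds change the electronic energy at B3LYP-D3(BJ)/def2-SVP in the gas phase is 19.4 kcal/mol above the minimum at the reactant end of the path, with C1-C6 at 1.48 Å (bond order 0.97), C1-C7 at 2.14 Å (0.07), C9-C6 at 2.30 Å (0.03). The point at 98% of that stretch is not the path's end: its energy stands 37.8 kcal/mol above the minimum at the product end of the path. The whole step comes with a reaction energy of -18.4 kcal/mol in electronic energy between the minima at the two ends of the path at B3LYP-D3(BJ)/def2-SVP in the gas phase.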